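`CO[C:6]1=[CH:7][C:3](=O)[C@H:9]1C>>CO/[C:6]([CH:7]=[C:3]=O)=[CH:9]\C`

`COC(=O)c1ccc([C:6]2=[CH:7][C:3](=O)[C@@H:9]2C)cc1>>COC(=O)c1ccc(/[C:6]([CH:7]=[C:3]=O)=[CH:9]\C)cc1`

Taken from left to right as drawn, the one reaction is an electrocyclic ring opening of a cyclobutenone to a vinylketene and so is the other.

The methoxy member and the 4-(methoxycarbonyl)phenyl member differ in a single group, the one on C6: a methoxy group in the one, a 4-(methoxycarbonyl)phenyl group in the other. Each left-hand side is a four-membered ring, a cyclobutenone. The ring atoms in order are C3, C7, C6 and C9: C3 carries the carbonyl oxygen, C6 and C7 share the ring double bond, and C9 carries a methyl group and a hydrogen. Each right-hand side is an open chain, a vinylketene, with C3 at the ketene end and C9, with its methyl group, at the other end. C3-C9 breaks, and the ring is gone. C3-C7 rises to a double bond, C6-C9 rises to a double bond, and C7-C6 drops to a single bond. The changed group sits on C6 on both sides, and C6 is itself an atom whose bonds change, being part of C7-C6 and of C6-C9; it is also next to C9, one end of the broken bond. In the methoxy member, the oxygen of the group is bound directly to C6. In the 4-(methoxycarbonyl)phenyl member, a benzene ring carbon is bound directly to C6, and the ester group stands para to that carbon, with the benzene ring between it and C6.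

Neither the kind of energy nor the medium changes: each number is an electronic reaction energy in the gas phase; the structures of reactants and products were optimised once, at B3LYP-D3(BJ)/def2-SVP, and both levels use them; either member's reaction energy is a difference between the reactant and the product, each at its lowest located minimum: right-hand side less left-hand side; lower means further towards the negative; at 1.0 kcal/mol or less apart, two reaction energies are too close to call.

At B3LYP-D3(BJ)/def2-SVP the methoxy member shows a reaction energy of 5.1 kcal/mol, the 4-(methoxycarbonyl)phenyl member one of 0.4 kcal/mol; the difference comes to 4.7 kcal/mol, and the lower value belongs to the 4-(methoxycarbonyl)phenyl member.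

The methoxy member's reaction energy at ωB97M-V/def2-TZVP amounts to 7.5 kcal/mol, the 4-(methoxycarbonyl)phenyl member's to 1.5 kcal/mol: the 4-(methoxycarbonyl)phenyl member is lower in reaction energy by 6.0 kcal/mol.

The difference, the 4-(methoxycarbonyl)phenyl member's reaction energy less the methoxy member's, is itself a reaction energy: that of a formal exchange, the 4-(methoxycarbonyl)phenyl member's reaction run forwards and the methoxy member's run backwards.

On going from B3LYP-D3(BJ)/def2-SVP to ωB97M-V/def2-TZVP the reaction energy of the methoxy member shifts by +2.4 kcal/mol, the one of the 4-(methoxycarbonyl)phenyl member by +1.1 kcal/mol; the difference between the two changes by 1.3 kcal/mol, from -4.7 kcal/mol to -6.0 kcal/mol.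

For 350 pairs from 307 reactions of the class, signs aside, the median is 2.2 kcal/mol for a reaction energy's shift and 0.8 kcal/mol for a difference's change, and 1.4 kcal/mol bounds the change in eight pairs out of ten; for the 259 pairs that can be ranked at B3LYP-D3(BJ)/def2-SVP, the ranking at ωB97M-V/def2-TZVP is the same in 214, reversed in none and too close to call in 45; this pair is part of that count.

For a pair of the class that was not counted, take the difference at ωB97M-V/def2-TZVP to be its value at B3LYP-D3(BJ)/def2-SVP: within 1.4 kcal/mol of that value eight times out of ten; the lower member stays the lower in 214 of 259 pairs that can be ranked; single reaction energies are shifted at least twice as much, 2.2 kcal/mol against 0.8 kcal/mol in the median; agreement between the two settings is counted; the accuracy of either level is a separate matter.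

In this pair the difference changes by 1.3 kcal/mol, within the rule's 1.4 kcal/mol; the 4-(methoxycarbonyl)phenyl member stays the lower member, at B3LYP-D3(BJ)/def2-SVP and at ωB97M-V/def2-TZVP.

How often such an estimate holds was counted on some computed cases of the class; for further cases it may hold less often.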